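`CO[CH2:2][C:9]1([O:3][C:6](SC)=[S:1])CCCC1`

Read the groups off the drawing. C2 carries a methoxy group and the hydrogen H2, and it is joined to C9. C9 sits in a cyclopentane ring and bears O3. O3 leads to C6, which carries a methylthio group and the thiocarbonyl sulfur S1. The step as drawn is `CO[CH2:2][C:9]1([O:3][C:6](SC)=[S:1])CCCC1>>CO[CH:2]=[C:9]1CCCC1.CS[C:6](=[O:3])[SH:1]`. The step drawn here, read from left to right, is a Chugaev elimination. H2 moves from C2 to S1, so the H2-S1 bond forms, H2-C2 breaks and C9-O3 breaks. C2-C9 rises to a double bond, O3-C6 rises to a double bond and C6-S1 drops to a single bond. At the transition state the reacting atoms form a ring of six atoms: H2, C2, C9, O3, C6 and S1.

From these structures one would expect the drawn changes to belong to one passage through a single transition state. The tertiary carbon C9 should let C9-O3 stretch ahead of the shift of H2 toward S1. The forecaster reasoned that the hydrogen transfer would complete after the transition state. The transition state itself should be central. The methoxy group on C2 and the tertiary C9 should both lower the barrier somewhat. The forecaster argued that hydrogen transfer to sulfur would remain costly.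

Unless something else is named, an energy here is an electronic energy at B3LYP-D3(BJ)/def2-SVP in the gas phase and a barrier is counted from the minimum at the reactant end of the path. The charges are IAO charges and the bond orders are of Wiberg's kind, in the IAO basis. Take H2-S1, H2-C2 and C9-O3 in the computed path: 1% of the way along the stretch of the path in which the bonds change, the electronic energy at B3LYP-D3(BJ)/def2-SVP in the gas phase lies 12.6 kcal/mol above the minimum at the reactant end of the path; H2-S1 measures 2.36 Å (bond order 0.03), H2-C2 measures 1.10 Å (0.90), C9-O3 measures 1.60 Å (0.76).

Where does the transition state lie? The transition state lies at 58% of the stretch of the path in which the bonds change. Watch H2-S1 and C9-O3 in the computed structure at that spot: 58% of the way along the stretch of the path in which the bonds change, the electronic energy at B3LYP-D3(BJ)/def2-SVP in the gas phase lies 27.7 kcal/mol above the minimum at the reactant end of the path; H2-S1 measures 1.98 Å (bond order 0.21), H2-C2 measures 1.19 Å (0.68), C9-O3 measures 2.34 Å (0.15).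

For the height of the climb, the calculation gives a 34.3 kcal/mol barrier above the minimum at the reactant end of the path, in electronic energy at ωB97M-V/def2-TZVP//B3LYP-D3(BJ)/def2-SVP in the gas phase. Beside it stands a 27.7 kcal/mol barrier above the minimum at the reactant end of the path, in electronic energy at B3LYP-D3(BJ)/def2-SVP in the gas phase. The blind forecast of 32.0 kcal/mol for the barrier in electronic energy above the minimum at the reactant end of the path at B3LYP-D3(BJ)/def2-SVP in the gas phase proved 4.3 kcal/mol too high.

Do the bonds change together or one after the other? Along the path H2-C2 and H2-S1 change together. Turning to C9-O3, C9-O3 reaches half of its change at 30% of the stretch of the path in which the bonds change. As for the sequence, the blind forecast that C9-O3 would change before H2-S1 along the path holds: along the path H2-S1 lags behind C9-O3.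

How far have the bonds come at the transition state? The blind forecast that the transition state would be central holds: early or late is judged here by the bond orders: on average the three forming and breaking bonds have come 43% of their way at the transition state (early under 40%, late over 60%), which makes it central; the place on the way, in per cent of the stretch, is a second measure. The blind forecast that the path would run in one stage holds: the path has a single stage.

The point at 58% of the stretch of the path in which the bonds change is not the path's end: its energy stands 23.1 kcal/mol above the minimum at the product end of the path. The step comes out at a 4.6 kcal/mol reaction energy between the minima at the two ends of the path, in electronic energy at B3LYP-D3(BJ)/def2-SVP in the gas phase.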